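How far along its path does the saddle point of this step lie, and does the step go with the others of its class?

Let us start at the drawing, `FC(F)(F)[C:9]([CH:6]=[C:8]=[O:7])=[O:3].FC(F)(F)[C:1](C(F)(F)F)=[O:4]>>FC(F)(F)[C:9]1=[CH:6][C:8](=[O:7])[O:4][C:1](C(F)(F)F)(C(F)(F)F)[O:3]1`, and see what sits on each reacting atom. In the left-hand molecule, C9 bears a trifluoromethyl group and a double bond to O3, and it is joined to C6. C6 bears one hydrogen as its sole substituent and links C9 to C8. C8 bears nothing but O7 and C6: it is the middle carbon of the ketene unit, drawn with a double bond to each neighbour. The second molecule is a ketone: C1 bears two trifluoromethyl groups and a double bond to O4, and nothing else. Three trifluoromethyl groups therefore stand in the drawing, one on C9 and two on C1, and the one hydrogen of the pair of molecules stands on C6.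

The step drawn here, read from left to right, is a [4+2] cycloaddition of an alpha-oxoketene with a carbonyl compound to a 1,3-dioxin-4-one.

Now take the bonds one at a time. Two bonds form, both between the two molecules: O3-C1 forms, and C8-O4 forms. Nothing is drawn as breaking, and the other changes are changes of order. O3-C9 drops to a single bond, and C1-O4 drops to a single bond. Each of the two oxygens O3 and O4 thus starts as a carbonyl oxygen and ends bonded to two carbons. C6-C8 drops to a single bond, and C9-C6 rises to a double bond, so the one carbon-carbon double bond of the product lies between C9 and C6. O7 stands on C8 as a carbonyl oxygen in the product, drawn with a double bond on both sides of the arrow.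

Walking round the product from C9, one passes C6, C8, O4, C1 and O3 and returns to C9, a ring of six atoms. In that ring C1 carries its two trifluoromethyl groups between O3 and O4, C9 carries its trifluoromethyl group between O3 and C6, and C6 carries its hydrogen. How far have O3-C1 and C8-O4 come at the saddle point?

Energies are electronic, at B3LYP-D3(BJ)/def2-SVP in the gas phase, counted from the complex of the two partners; how far a bond has come means the share made of its change in Wiberg bond order between the path's two ends. 4.2 kcal/mol up to the saddle point, -22.3 kcal/mol from end to end of the path. At the saddle point O3-C1 measures 1.94 Å (bond order 0.31) and C8-O4 measures 2.07 Å (bond order 0.21). On the mean the two forming bonds have come 26% of their way at the saddle point; the 91 steps of its class computed alike show a median of 24%, eight of ten between 21% and 31%: this step lies inside that span. Of these steps the half with a reaction energy of -23.1 kcal/mol or under has its saddle points at a median of 23%, the other half at 27%: in this class the bonds have come less far at the saddle points of the more downhill steps; this step is of the less downhill half. Its class beside two others computed alike, in the order of their median reaction energies; each gives that median and the median of how far the bonds have come at the saddle points: a retro-Diels-Alder loss of dinitrogen from the bicyclic adduct of an azine and an alkene, 208 steps: -35.3 kcal/mol, 39%; this step's class, 91 steps: -23.1 kcal/mol, 24%; a 1,5-electrocyclisation of a vinyldiazo compound to a 3H-pyrazole, 70 steps: -2.4 kcal/mol, 41%. In this step's class the bonds have come within 7 points of the class's median in eight of ten or more of the steps: so much to allow for on a next step of the class; less far the more downhill that next step is. At the more reliable ωB97M-V/def2-TZVP the median reaction energy for the 1,5-electrocyclisation of a vinyldiazo compound to a 3H-pyrazole would be about -9 kcal/mol in place of -2.4 kcal/mol.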